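`N#CC[N:6]=[N+:8]=[N-:3].COC(OC)[C:5](C)=[CH2:7]`

Five atoms make up the ring in which the bonds change at the saddle point: N6, N8 and N3 of the azide, and C5 and C7 of the alkene, in the reaction `N#CC[N:6]=[N+:8]=[N-:3].COC(OC)[C:5](C)=[CH2:7]>>COC(OC)[C@@:5]1(C)[N:3]=[N:8][N:6](CC#N)[CH2:7]1`.

As drawn, from left to right, this step is a 1,3-dipolar cycloaddition of an azide to an alkene.

In the drawing, N6 is the azide nitrogen that carries the cyanomethyl group, and N3 is the terminal nitrogen at the other end of the chain. C7 is the methylene end of the alkene, and C5 carries a methyl group and the dimethoxymethyl group. Two bonds form, N6-C7 and N3-C5. C7-C5 drops to a single bond, and N6-N8 drops to a single bond. N3 and N8 stand joined by a double bond in the product.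

What I want from a result like this is a barrier for this one step, and a barrier always comes with a level attached. The saddle point and the minima on both sides were optimised at B3LYP-D3(BJ)/def2-SVP in the gas phase. The other levels are single points on those structures. How high is the barrier on these structures? What does each of the other levels give for it? And how wide is the gap between each of those numbers and the first one?

From here on, energies are given in electronic energy at B3LYP-D3(BJ)/def2-SVP in the gas phase and a barrier is counted from the separated molecules, unless something else is named. For the step as optimised, the calculation gives a 9.5 kcal/mol barrier at B3LYP-D3(BJ)/def2-SVP in the gas phase, in electronic energy, above the separated molecules. The first single point on that same saddle point comes out as a 17.5 kcal/mol barrier at B3LYP/6-31G(d)//B3LYP-D3(BJ)/def2-SVP in the gas phase, in electronic energy, above the separated molecules. The second single point brings a 14.4 kcal/mol barrier at B3LYP-D3(BJ)/def2-TZVP//B3LYP-D3(BJ)/def2-SVP in the gas phase, in electronic energy, above the separated molecules.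

Now the product end of the path. On the optimised structures the step has a reaction energy of -34.4 kcal/mol at B3LYP-D3(BJ)/def2-SVP in the gas phase, in electronic energy, between the separate, relaxed molecules of the two sides. The first single point, on the same minima, comes to a reaction energy of -27.3 kcal/mol at B3LYP/6-31G(d)//B3LYP-D3(BJ)/def2-SVP in the gas phase, in electronic energy, between the separate, relaxed molecules of the two sides. The second one stands at a reaction energy of -26.2 kcal/mol at B3LYP-D3(BJ)/def2-TZVP//B3LYP-D3(BJ)/def2-SVP in the gas phase, in electronic energy, between the separate, relaxed molecules of the two sides.

Back to the barrier, and to the gap between the levels, taken in the same order. For the first single point, going from B3LYP-D3(BJ)/def2-SVP to B3LYP/6-31G(d)//B3LYP-D3(BJ)/def2-SVP, in electronic energy in the gas phase, raises the barrier, counted from the separated molecules, by 8.0 kcal/mol. For the second, going from B3LYP-D3(BJ)/def2-SVP to B3LYP-D3(BJ)/def2-TZVP//B3LYP-D3(BJ)/def2-SVP, in electronic energy in the gas phase, raises the barrier, counted from the separated molecules, by 4.9 kcal/mol. Outside that comparison, ωB97M-V/def2-TZVP, which benchmarks usually find more accurate, gives this step a barrier of 16.3 kcal/mol and a reaction energy of -36.1 kcal/mol on the same geometries.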